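The forecaster in this case saw the structures, the bonds that change, the level and the medium; it saw no number of the calculation. The reaction before it was `C[C:9](=O)[O:7]/[CH:3]=[N:5]/c1ccco1>>C[C:9](=O)[N:5](c1ccco1)[CH:3]=[O:7]`. The step drawn here, read from left to right, is a Mumm rearrangement.

The drawing itself settles a good deal. In the reactant, C3 bears O7 through a single bond and N5 through a double bond. N5 carries the furan ring, and O7 carries the acetyl group through C9. In the product, C9 stands on N5, and C3 is the carbon of a formyl group, double-bonded to O7. Read from the two sides, N5-C9 forms and O7-C9 breaks, while C3-N5 drops to a single bond and C3-O7 rises to a double bond. The acetyl group moves from O7 to N5 in the same step. The drawing leaves two questions open: how high the path climbs, and what the structure at its top looks like.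

The forecaster reasoned that N5 would be a weak nucleophile because its lone pair would be conjugated into the furan ring, a premise that is probably mistaken: an imine nitrogen's lone pair lies in the imine plane, out of conjugation unless the ring twists. It thought that C9 would be only a moderately electrophilic carbonyl carbon. It argued that the departure of O7 should be assisted because O7 would become the oxygen of the formyl group. Poor orbital alignment at the top of the path was expected to keep the barrier up. The forecaster judged that the driving force of the shift should pull the barrier back down. At the transition state, N5-C9 was expected to stay fairly long and O7-C9 to be stretched only modestly. The forecaster reasoned that a product considerably more stable than the reactant should put the transition state before the midpoint of the bond reorganization. It concluded that the transition state would be early.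

For the energies, the level is ωB97M-V/def2-TZVP//B3LYP-D3(BJ)/def2-SVP in the gas phase and the energies are given in enthalpy, unless something else is named; a barrier is counted from the reactant at its lowest located minimum. The transition state of this step carries a single imaginary frequency of 346i cm-1. The climb to it comes out as a 21.4 kcal/mol barrier in enthalpy above the reactant at its lowest located minimum at ωB97M-V/def2-TZVP//B3LYP-D3(BJ)/def2-SVP in the gas phase. The blind forecast of 35.0 kcal/mol for the barrier in enthalpy above the reactant at its lowest located minimum at ωB97M-V/def2-TZVP//B3LYP-D3(BJ)/def2-SVP in the gas phase was 13.6 kcal/mol too high. For the two ends of the step, the calculation gives a reaction energy in enthalpy between the separate, relaxed molecules of the two sides at ωB97M-V/def2-TZVP//B3LYP-D3(BJ)/def2-SVP in the gas phase that comes to -10.6 kcal/mol.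

The geometry comes next, beginning with the bond that forms. The optimised structure has an N5-C9 distance of 1.93 Å at the transition state, set against an N5-C9 distance of 1.44 Å at the product end of the path. The blind forecast of 1.90 Å for N5-C9 at the transition state was 0.03 Å too short, which counts as a hit. The other bond of the transfer shows an O7-C9 distance of 1.40 Å at the reactant end of the path, set beside an O7-C9 distance of 1.86 Å at the transition state. The forecast of 1.80 Å for O7-C9 was 0.06 Å too short, which counts as a hit.

Distances alone give only part of the account of the top of the path, and bond orders and charges add to it. Here charges are IAO charges and bond orders are Wiberg bond orders in the IAO basis, at B3LYP-D3(BJ)/def2-SVP. The two bonds of the transfer appear as N5-C9 with a bond order of 0.40 at the transition state and O7-C9 with a bond order of 0.40. The two bonds of the carbon-nitrogen-oxygen frame appear as C3-O7 with a bond order of 1.40 and C3-N5 with a bond order of 1.46. On the oxygen, the computed charges place O7 with a charge of -0.31 e at the reactant end of the path beside O7 with a charge of -0.42 e at the transition state. The nitrogen has N5 with a charge of -0.31 e at the reactant end of the path beside N5 with a charge of -0.28 e at the transition state. The acetyl carbon has C9 with a charge of 0.53 e at the reactant end of the path beside C9 with a charge of 0.51 e at the transition state.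

The motion across the top of the path divides in this way: N5-C9 makes up 36% of the stretching of the two forming and breaking bonds in the imaginary mode, and O7-C9 makes up 64% of the stretching of the two forming and breaking bonds in the imaginary mode. In bond order, N5-C9 stands at 39% of its change in bond order at the transition state, and O7-C9 stands at 59% of its change in bond order. The two forming and breaking bonds have made 49% of their change in bond order on average, and the step has a synchronicity of 0.79 at the transition state. As for where the transition state stands on the path, the blind forecast that the transition state would be early does not hold: the saddle point is central.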